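`Clc1ccc(/[C:8]([CH3:9])=[CH:3]/[CH:6]=[O:1])cc1`

Let us begin with what stands on the board. C8 carries a chlorophenyl ring and the methyl carbon C9, and it is double-bonded to C3. C3 is joined to C6, the carbon of the aldehyde group, and C6 carries the oxygen O1. We write the step out in full: `Clc1ccc(/[C:8]([CH3:9])=[CH:3]/[CH:6]=[O:1])cc1>>Clc1ccc([C:8](=[CH2:9])/[CH:3]=[CH:6]\[OH:1])cc1`.

The step drawn here, read from left to right, is a [1,5] sigmatropic shift of hydrogen from a methyl group, cis to the carbonyl group, to the oxygen of an enone or enal, giving a dienol.

In our drawing H9-C9 breaks and H9-O1 forms. C9-C8 rises to a double bond, C3-C6 rises to a double bond, C8-C3 drops to a single bond and C6-O1 drops to a single bond.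

What would we have said from the structures alone? The forecaster reasoned that a strong carbon-hydrogen bond would have to break as the hydrogen travelled from carbon to oxygen. The forecaster thought that the new oxygen-hydrogen bond would offset only part of that cost. The forecaster reasoned that the conversion of the enal into a dienol would raise the transition state. The forecaster expected H9-C9 to change before H9-O1 because the carbon-hydrogen bond would be the stronger of the two. The forecaster argued that a product less stable than the reactant would shift the transition state toward the product side, and it concluded that the transition state would be late. The path should run in a single stage with one maximum and no intermediate.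

Now we go to the calculation, where energies are given in electronic energy at B3LYP-D3(BJ)/def2-SVP in the gas phase and a barrier is counted from the minimum at the reactant end of the path, unless something else is named. Charges are IAO charges and bond orders are Wiberg bond orders in the IAO basis.

Let us watch H9-C9 and H9-O1 on the climb: at 23% of the stretch of the path in which the bonds change, the electronic energy at B3LYP-D3(BJ)/def2-SVP in the gas phase is 17.2 kcal/mol above the minimum at the reactant end of the path, with H9-O1 at 1.55 Å (bond order 0.14), H9-C9 at 1.14 Å (0.76).

Where does the transition state lie? 42% of the stretch of the path in which the bonds change lies before the transition state.

How high is the climb? The calculation gives a 28.0 kcal/mol barrier above the minimum at the reactant end of the path, in electronic energy at ωB97M-V/def2-TZVP//B3LYP-D3(BJ)/def2-SVP in the gas phase. Beside it we write a 26.2 kcal/mol barrier above the minimum at the reactant end of the path, in electronic energy at B3LYP-D3(BJ)/def2-SVP in the gas phase. The blind forecast of 38.0 kcal/mol for the barrier in electronic energy above the minimum at the reactant end of the path at B3LYP-D3(BJ)/def2-SVP in the gas phase came out 11.8 kcal/mol too high.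

Turning to the character of this saddle point, the blind forecast that the transition state would be late does not hold: early or late is judged here by the bond orders: on average the two forming and breaking bonds have come 53% of their way at the transition state (early under 40%, late over 60%), which makes it central; the place on the way, in per cent of the stretch, is a second measure.

Do H9-C9 and H9-O1 change one after the other? At the transition state, H9-C9 and H9-O1 are about equally far along. We can also mark each bond on the stretch: H9-C9 is half changed at 40% of the stretch of the path in which the bonds change, and H9-O1 is half changed at 42% of that stretch. On the sequence, the blind forecast that H9-C9 would change before H9-O1 along the path stays open: the calculation does not settle it.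

The forecast that the path would run in one stage holds: the path has a single stage.

We turn to H9-O1 and H9-C9 once more: at 97% of the stretch of the path in which the bonds change, the electronic energy at B3LYP-D3(BJ)/def2-SVP in the gas phase is 13.4 kcal/mol above the minimum at the reactant end of the path, with H9-O1 at 0.98 Å (bond order 0.77), H9-C9 at 1.91 Å (0.07).

The path goes on beyond the point at 97% of that stretch: the energy there is still 3.3 kcal/mol above the minimum at the product end of the path. The step carries a 10.1 kcal/mol reaction energy between the minima at the two ends of the path, in electronic energy at B3LYP-D3(BJ)/def2-SVP in the gas phase.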